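Take a look at the step as drawn: `CC(=O)N(C)[C@@H]1C[C@H:9]2[CH:2]=[CH:7][C@@H:8]1[C:5](=O)[O:4]2>>O=[C:5]=[O:4].CC(=O)N(C)[C@@H]1C[CH:9]=[CH:2][CH:7]=[CH:8]1`. Start with the two ring carbons C8 and C9, the bridgeheads of the bicyclic frame, and read what stands on each. C8 bears one hydrogen, the carbonyl carbon C5 and the alkene carbon C7, and its fourth neighbour is a ring carbon with a nitrogen on it. That nitrogen belongs to an amide: it bears a methyl group and an acetyl group. The amide nitrogen therefore stands on a carbon next to C8, and on no reacting atom itself. What about C9? C9 bears one hydrogen, the ring oxygen O4 and the alkene carbon C2, and its fourth neighbour is a methylene group, which is joined in turn to the carbon with the amide on it. C2 and C7 each bear one hydrogen and are joined to one another by the double bond. C5 bears its carbonyl oxygen and O4, so C5 and O4 make up a lactone bridge between C8 and C9.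

As drawn, from left to right, this step is a retro-Diels-Alder loss of carbon dioxide from the bicyclic adduct of a 2-pyrone and an alkene.

Which bonds must change, then? Two bonds break: C8-C5 and C9-O4. Those two breaks free the bridge from the bicyclic frame, and that bridge, with the carbonyl oxygen still on C5, is the carbon dioxide. O4-C5 rises to a double bond, so C5 ends up with two double bonds to oxygen. In the ring, C8-C7 rises to a double bond and C2-C9 rises to a double bond, while C7-C2 drops to a single bond. No bond forms between atoms that were apart.

And what remains of the frame? You are left with `CC(=O)N(C)[C@H]1[CH:8]=[CH:7][CH:2]=[CH:9]C1`, a ring of six carbons with two carbon-carbon double bonds next to one another. The amide stands on the saturated ring carbon beside the methylene group. That carbon adjoins C8, which now bears one hydrogen and its double bond to C7. C9 likewise bears one hydrogen and its double bond to C2, and it adjoins the methylene group. Does the amide itself change? Its atoms are drawn alike on both sides of the arrow.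

At B3LYP-D3(BJ)/def2-SVP in the gas phase: electronic energies, counted from the minimum at the reactant end of the path; a bond's progress is the share made of its change in Wiberg bond order between the path's two ends. The step has a barrier of 31.1 kcal/mol and a reaction energy of -7.4 kcal/mol. The saddle point in numbers: C8-C5 1.75 Å (bond order 0.62) and C9-O4 2.23 Å (bond order 0.25). At the saddle point the two breaking bonds have come 53% of their way on the mean; its class, 246 steps computed alike, has a median of 54%, with eight of ten from 53% to 55%: this step lies at the lower edge of that span, within a point of its end. Halved at the median of their reaction energies, -9.5 kcal/mol, these steps show a median of 54% at the saddle points of the more downhill half and of 54% in the other half: within a point of each other: in this class the two halves do not part; this step is of the less downhill half. Its class beside two others computed alike, in the order of their median reaction energies; each gives that median and the median of how far the bonds have come at the saddle points: a Diels-Alder reaction with an alkyne as the dienophile, 78 steps: -54.9 kcal/mol, 29%; this step's class, 246 steps: -9.5 kcal/mol, 54%; a cheletropic loss of carbon monoxide from a cyclic ketone to a diene, 389 steps: +28.9 kcal/mol, 58%. In 0 of every 100 steps of this step's class the bond that stands in C8-C5's place is further along at the saddle point than the one in C9-O4's, in 100 the other way round; in 0 the two are level or no call can be made; in this step C9-O4 is the further along. In this step's class the bonds have come within one point of the class's median in eight of ten or more of the steps: so much to allow for on a next step of the class. B3LYP-D3(BJ)/def2-SVP puts this step's barrier too low: on the same geometries ωB97M-V/def2-TZVP gives 38.2 kcal/mol.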